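`O=[N+]([O-])c1cccc([C@H:6]2[CH:9]=[CH:1][CH2:5][S@@:3](=O)[O:4]2)c1>>O=[N+]([O-])c1cccc(/[CH:6]=[CH:9]/[CH:1]=[CH2:5])c1.O=[S:3]=[O:4]`

`O=[S@:3]1[CH2:5][CH:1]=[CH:9][C@@H:6](c2ccc(F)cc2)[O:4]1>>O=[S:3]=[O:4].Fc1ccc(/[CH:6]=[CH:9]/[CH:1]=[CH2:5])cc1`

Read from left to right, both reactions drawn here are of one class: each is a retro-hetero-Diels-Alder loss of sulfur dioxide from a sultine to a diene.

The 3-nitrophenyl member and the 4-fluorophenyl member start from the same six-membered sultine ring, which reads C6, C9, C1, C5, S3, O4 and back to C6. C9 and C1 share the ring's one carbon-carbon double bond, and C5 is a methylene. S3 has ring bonds to C5 and O4 and a double bond to a second oxygen outside the ring. C6 bears one hydrogen and the aryl group. In both reactions C5-S3 breaks and C6-O4 breaks, which opens the ring. C1-C9 drops to a single bond. C5-C1 rises to a double bond, C9-C6 rises to a double bond, and O4-S3 rises to a double bond.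

The one change between the members is the aryl group, and it sits directly on C6, an atom that loses a bond. The 3-nitrophenyl member has a benzene ring with a nitro group meta to C6, and the 4-fluorophenyl member has a benzene ring with a fluorine para to C6. Each of these two substituents stands on the benzene ring and on no reacting atom. The products are sulfur dioxide, made of S3, O4 and the outer oxygen, and a diene with C5 as its methylene end and the aryl group still on C6, the C6-C9 double bond drawn trans.

One set of geometries, from B3LYP-D3(BJ)/def2-SVP, serves both kinds of energy, and the harmonic frequencies come from there too; both members' barriers are counted from the reactant at its lowest located minimum; at 1.0 kcal/mol or less a gap counts as too close to call; the level B3LYP-D3(BJ)/def2-SVP and the gas phase apply to every barrier here; the free energies are for 298.15 K, each molecule taken as an ideal gas at 1 atm.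

In electronic energy, the 3-nitrophenyl member has a barrier of 17.2 kcal/mol and the 4-fluorophenyl member one of 16.2 kcal/mol: the two lie 1.0 kcal/mol apart, too close to call.

In free energy one finds a barrier of 15.3 kcal/mol for the 3-nitrophenyl member and of 14.1 kcal/mol for the 4-fluorophenyl member, a gap of 1.2 kcal/mol with the 4-fluorophenyl member as the lower.

With the change of the kind of energy the 3-nitrophenyl member's barrier moves by -1.9 kcal/mol and the 4-fluorophenyl member's by -2.1 kcal/mol; the gap, the 4-fluorophenyl member's barrier less the 3-nitrophenyl member's, goes from -1.0 kcal/mol to -1.2 kcal/mol: a move of 0.2 kcal/mol.

Across 289 counted pairs of 249 reactions in this class, a barrier's move has a median size of 1.9 kcal/mol, a gap's move one of 0.3 kcal/mol, and eight of ten gaps move by no more than 0.6 kcal/mol; among the 148 pairs with a called gap in electronic energy the order is the same in free energy for 138, the other way round for none and too close to call for 10; the count takes in this pair too.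

When a further pair of the class is taken up, the gap in free energy is usually found within 0.6 kcal/mol of the gap in electronic energy; the barriers themselves move at least twice as far: 1.9 kcal/mol in the median against 0.3 kcal/mol; none of these numbers says how accurate the harmonic treatment is.

For this pair the gap's move is 0.2 kcal/mol: within the 0.6 kcal/mol that covers eight cases of ten; in electronic energy the two are too close to call; in free energy the 4-fluorophenyl member has the lower barrier.

How often such an estimate holds was counted on some computed cases of the class; for further cases it may hold less often.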